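The drawn structures come first: `c1c(ccc(c1)-[c:4]1[n:2][n:1][c:7](C)[n:3][n:8]1)C(NC(CO)(C(=O)O)CO)=O.[CH:5]1=[CH:10][C@@H]2C[C@H]1CC2>>c1cc(ccc1[C@:4]12[N:8]=[N:3][C@@:7](C)([C@H:10]3[C@@H:5]2[C@H]2C[C@@H]3CC2)[N:1]=[N:2]1)C(NC(C(O)=O)(CO)CO)=O`. The substrate holds a six-membered ring of four nitrogens and two carbons. One ring carbon, C7, bears a methyl group, and the other, C4, bears a benzene ring with an amide. In the norbornene, C5 and C10 share the double bond. Two bonds form, C4-C5 and C7-C10. In the product, N3-N8 and N2-N1 are drawn as double bonds, and C5-C10 falls to a single bond.

The drawing shows a cycloaddition of an alkene to a tetrazine, as far as the bicycle that still holds nitrogen.

What has to be known is how high the climb is and how long the two new bonds are at the transition state. What can be reasoned from the structures? The forecaster had the structures, the changing bonds, the method and what was asked, and no number. The forecaster reasoned that the four ring nitrogens would give the ring a very low acceptor orbital. It pictured the alkene C5-C10 as electron-rich and bent at its carbons. Both features should hold the barrier down. The forecaster thought that the amide on the aryl ring would lower the acceptor orbital a little, and it reasoned that the methyl group at C7 would raise it slightly. For the lengths, the forecaster assumed an early transition state with both new bonds long. The forecaster reasoned that bending C4 early would cost conjugation with the aryl ring. It expected C7 to bend and bond more readily. C7-C10 should therefore be the shorter new bond, and C4-C5 should be the longer.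

Before any energy counts, its terms must be fixed: the scale is gas-phase electronic energy, from the separate molecules. OrbMol v2 (a neural network potential) supplied energies and coordinates. The potential was trained to match ωB97M-V with def2-TZVPD. Energies and geometries both carry a correction from a small network trained on like steps at the potential's target DFT level.

How high, then, is the climb? The calculation arrives at a barrier of 8.3 kcal/mol. The blind guess of 8.0 kcal/mol for the barrier turned out 0.3 kcal/mol too low. The path was followed from a single starting conformer.

What stands between the two sides of the drawn equation? The answer is a reaction energy that comes to -28.9 kcal/mol between the separated, relaxed molecules of the two sides. And how long are the new bonds once made? The optimised product has C4-C5 of length 1.56 Å at the product end of the path and C7-C10 at 1.55 Å in the path's last minimum.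

The saddle point needs a closer look, bond by bond. To ask how far each bond has changed, one term has to be fixed: charges and Wiberg bond orders are those of GFN2-xTB. What remains of the alkene? Its two carbons show a bond order of 1.52 for C5-C10 at the saddle. The ring bonds at C4 come to a bond order of 1.22 for N8-C4 and a bond order of 1.26 for C4-N2. Those at C7 stand at a bond order of 1.21 for C7-N3 and a bond order of 1.25 for C7-N1. What of the two nitrogen pairs? They carry a bond order of 1.56 for N3-N8 and a bond order of 1.51 for N2-N1. The new bonds themselves come to a bond order of 0.26 for C4-C5 and a bond order of 0.30 for C7-C10.

One question is left, and it needs distances. How far apart are the atoms of each new bond in this structure? For the methyl-bearing carbon, the calculation returns C7-C10 at 2.14 Å at the saddle point. The guess of 2.19 Å for C7-C10 turned out 0.05 Å too long. For the aryl-bearing carbon, the computed structure shows C4-C5 at 2.21 Å in the transition structure. The guess of 2.30 Å for C4-C5 turned out 0.09 Å too long.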